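`[Au+:2]<-1(<-[P:4](c2ccccc2)(C)C)<-[C:3](c2c(c(Oc3ccc(CNc4cccc(c4)[OH:7])cc3)c(Cl)cc2)[NH2:5])#[C:6]1C`

I begin with what stays the same on both sides of the step: the chlorine and the aryloxy group keep their places on the benzene ring, and the chain out to the phenol with O7 stays whole. Here is the step: `[Au+:2]<-1(<-[P:4](c2ccccc2)(C)C)<-[C:3](c2c(c(Oc3ccc(CNc4cccc(c4)[OH:7])cc3)c(Cl)cc2)[NH2:5])#[C:6]1C>>[Au:2](<-[P:4](C)(c1ccccc1)C)[C:3]1=[C:6](C)[NH2+:5]c2c1ccc(c2Oc1ccc(cc1)CNc1cccc([OH:7])c1)Cl`. Arrows in the drawing mark atoms through which ligands lend electrons to the metal, and neighbouring carbons with arrows are held side-on as one unit. In the starting complex Au2 carries dimethylphenylphosphine. The energies and coordinates were computed with OrbMol v2, which is a neural network potential. By the drawing, C6-N5 forms, and Au2-C6 breaks. The step is the closure of a five-membered ring by a neighbouring heteroatom on a gold-bound alkyne. The system carries a single positive charge, and the counterion was left out.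

The forecaster was given the structures, the type of step, the method and a remark on the start, but no number. The forecaster pictured the cationic gold centre, with its compact, strongly donating phosphine, holding the alkyne side-on and slipping toward C3, which left C6, the methyl-bearing end, as the electrophilic carbon. It noted that the aryl group would better carry positive charge on C3, but the tether let only N5 reach C6. It judged N5 a poor nucleophile, its lone pair partly shared with a ring carrying an electron-withdrawing chlorine and an aryloxy group, and it counted the bending forced by the endo closure against the step as well. Against that it weighed an alkyne already bent by the metal and N5 sitting near C6, and it settled on a moderate barrier. For the product it set the cost of an ammonium nitrogen, with no deprotonation yet, against a strong carbon-nitrogen sigma bond, a firm gold-vinyl bond and the nearby electron-rich vinyl gold, and with some ring strain left it called the step mildly exothermic. It therefore placed the saddle point mildly early to central, with the new bond from C6 to N5 still well stretched and the metal largely shifted onto C3.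

Now I read the calculation. I start with the new ring bond. C6-N5 moves from 2.32 Å at the saddle to 1.51 Å after the step. On C6-N5 in the transition state the forecaster named 2.02 Å, which is 0.30 Å too short. Next I take the gold. Before the step Au2-C6 is 2.30 Å, at the saddle point 2.73 Å, after the step 3.06 Å. The guess for Au2-C6 in the transition structure, 2.75 Å, ended up 0.02 Å too long. What happens at C3? Au2-C3 runs from 2.31 Å through 2.11 Å at the transition state to 2.07 Å. The angle Au2-C3-C6 goes from 74° through 105° in the transition structure to 127°. The angle P4-Au2-C3 is 177° at the transition state and 180° after the step. Then I check the alkyne itself. At the saddle point C3-C6 comes to 1.26 Å; it is 1.23 Å before the step and 1.33 Å after the step. H5 sits on N5 and O7 belongs to the phenol, and I track them too. The distance H5···O7 measures 3.1 Å in the transition structure, against 2.2 Å before the step and 4.5 Å after the step.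

Last come the energies. OrbMol v2 approximates ωB97M-V/def2-TZVPD, and a small network trained at this level on similar steps corrected the electronic energies. The electronic energies hold no zero-point energy. The zero is the first minimum, with gas-phase electronic energy. This step has a 14.7 kcal/mol barrier. The barrier belongs to a single starting conformer. For the barrier the guess came to 13.0 kcal/mol, 1.7 kcal/mol too low. The end lies 8.0 kcal/mol below the start. I also read 22.7 kcal/mol for the reverse step. The forecast of -7.0 kcal/mol for end minus start turned out 1.0 kcal/mol too high.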